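`C=CC[N+:1](=[CH2:4])[O-:5].O=C/[CH:8]=[CH:3]/C(F)(F)F`

Two bonds have to be made here, C4-C8 and O5-C3, and the drawing is the place to check that: `C=CC[N+:1](=[CH2:4])[O-:5].O=C/[CH:8]=[CH:3]/C(F)(F)F>>C=CC[N:1]1[CH2:4][C@H:8](C=O)[C@@H:3](C(F)(F)F)[O:5]1`. Nothing in it is broken outright. C4-N1 drops to a single bond, and C8-C3 drops to a single bond. Read the atoms one by one and trust none unread. N1 carries the positive formal charge and an allyl group, and is double-bonded to C4, a methylene end. O5, bonded to N1, carries the negative formal charge. In the other partner, C8 and C3 are the two carbons of the double bond. C8 bears the formyl group and C3 the trifluoromethyl group. C4 is joined to C8 in the product and O5 to C3, so a ring of five atoms closes: N1, C4, C8, C3, O5. The allyl group stays on N1, and the product carries no formal charge. The transition state on this path is exo, with the formyl group s-trans to the C8-C3 double bond.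

As drawn, from left to right, this step is a 1,3-dipolar cycloaddition of a nitrone to an alkene.

The setting, unless another is named: electronic energy, B3LYP-D3(BJ)/def2-SVP, the gas phase, with a barrier measured from the complex of the two partners. Bond orders are Wiberg bond orders in the IAO basis.

Start with the atoms: how far does C4 stand from C8, and O5 from C3, at the first point worth checking? The point at 26% of the stretch of the path in which the bonds change has an electronic energy at B3LYP-D3(BJ)/def2-SVP in the gas phase of 5.3 kcal/mol above the complex of the two partners, with 2.55 Å for C4-C8 (bond order 0.13), 2.20 Å for O5-C3 (0.20).

Where does the transition state lie? The transition state lies at 53% of the stretch of the path in which the bonds change. What separates C4 from C8 there, and O5 from C3? The point at 53% of the stretch of the path in which the bonds change has an electronic energy at B3LYP-D3(BJ)/def2-SVP in the gas phase of 8.8 kcal/mol above the complex of the two partners, with 2.21 Å for C4-C8 (bond order 0.36), 1.96 Å for O5-C3 (0.43).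

How high is that saddle point, then? The climb comes out as an 8.8 kcal/mol barrier at B3LYP-D3(BJ)/def2-SVP in the gas phase, in electronic energy, above the complex of the two partners. Beside it stands a 10.7 kcal/mol barrier at ωB97M-V/def2-TZVP//B3LYP-D3(BJ)/def2-SVP in the gas phase, in electronic energy, above the complex of the two partners.

How far have the bonds come at that saddle point? Judged by how far the bond changes have come at the transition state, 39% on average (under 40% early, over 60% late), the transition state is early; the per cent of the stretch says where it lies on the way, which is another measure.

Do O5-C3 and C4-C8 change together or one after the other? Along the path O5-C3 and C4-C8 change together. Along the path the bonds change in one stage. Where on the stretch does each of the two reach the middle of its change? O5-C3 reaches half of its change at 59% of the stretch of the path in which the bonds change, and C4-C8 reaches half of its change at 62% of that stretch.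

And on the far side of the saddle point, what do C4-C8 and O5-C3 look like? The point at 76% of the stretch of the path in which the bonds change has an electronic energy at B3LYP-D3(BJ)/def2-SVP in the gas phase of 1.9 kcal/mol above the complex of the two partners, with 1.92 Å for C4-C8 (bond order 0.67), 1.73 Å for O5-C3 (0.71).

The point at 76% of that stretch is not the path's end: its energy stands 23.7 kcal/mol above the minimum at the product end of the path. The step has a reaction energy of -21.8 kcal/mol at B3LYP-D3(BJ)/def2-SVP in the gas phase, in electronic energy, between the minima at the two ends of the path.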